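`C/[N:3]=[C:9](\C)[O:2][c:6]1ccccc1C=O`

How does the ring carbon C6 trade O2 for N3? Good question, and the patient way to answer it is to begin at the reactant end of the path, with the step as drawn: `C/[N:3]=[C:9](\C)[O:2][c:6]1ccccc1C=O>>C[N:3]([C:9](C)=[O:2])[c:6]1ccccc1C=O`. The step drawn here, read from left to right, is a Chapman rearrangement.

Read the left side atom by atom. C6 belongs to the benzene ring and carries O2. O2 is joined to C9. C9 bears a methyl group and is double-bonded to N3, and N3 bears a methyl group of its own. The ring carbon next to C6 holds the aldehyde group, drawn alike on both sides. The ring is six-membered on both sides as drawn.

Now read the right side. N3 stands directly on C6, and it has its methyl group and its bond to C9. O2 is attached to C9 alone. Notice that the chain O2, C9, N3 stays connected in that sequence on both sides, and its two ends trade roles. On the left, N3 reaches C6 through C9 and O2; on the right, the two atoms are bonded directly. In drawn terms, C6-N3 forms and C6-O2 breaks, O2-C9 rises to a double bond, and C9-N3 drops to a single bond.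

The drawing leaves open where the transition state lies and in what sequence the bonds change; we will take each matter where the path reaches it. Two conventions come along for the walk. For the numbers, what follows is electronic energy at B3LYP-D3(BJ)/def2-SVP in the gas phase wherever nothing else is named, with each barrier counted from the minimum at the reactant end of the path. For the bonds, the bond orders are of Wiberg's kind, in the IAO basis and the charges are IAO charges.

Now take N3 and C6 and follow them along the path: at 25% of the stretch of the path in which the bonds change the electronic energy at B3LYP-D3(BJ)/def2-SVP in the gas phase is 26.2 kcal/mol above the minimum at the reactant end of the path, with C6-N3 at 2.01 Å (bond order 0.24), C6-O2 at 1.45 Å (0.88).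

Where does the transition state lie? The transition state lies at 47% of the stretch of the path in which the bonds change.

How high is that point? The calculation puts it at a 31.9 kcal/mol barrier in electronic energy above the minimum at the reactant end of the path at B3LYP-D3(BJ)/def2-SVP in the gas phase. Beside it stands a 32.2 kcal/mol barrier in electronic energy above the minimum at the reactant end of the path at ωB97M-V/def2-TZVP//B3LYP-D3(BJ)/def2-SVP in the gas phase.

How far have the two bonds on C6 come at the transition state? The two forming and breaking bonds have made 43% of their change in bond order at the transition state, on average: by that measure (under 40% early, over 60% late) it is central; where it lies on the way, in per cent of the stretch, is another measure.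

Do C6-N3 and C6-O2 change together or one after the other? Along the path C6-N3 changes before C6-O2. In figures, C6-N3 is half changed at 43% of the stretch of the path in which the bonds change, and C6-O2 is half changed at 63% of that stretch. The path runs in one stage.

Turn now to O2 and its bond to C6: at 77% of the stretch of the path in which the bonds change the electronic energy at B3LYP-D3(BJ)/def2-SVP in the gas phase is 18.7 kcal/mol above the minimum at the reactant end of the path, with C6-N3 at 1.53 Å (bond order 0.88), C6-O2 at 1.89 Å (0.28).

The point at 77% of that stretch is not the path's end: its energy stands 36.0 kcal/mol above the minimum at the product end of the path. The step as a whole comes out at a -17.3 kcal/mol reaction energy in electronic energy between the minima at the two ends of the path at B3LYP-D3(BJ)/def2-SVP in the gas phase.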